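`C[C:1]#[N+:6][O-:9].C1CC[C:5](=[S:4])CC1`

Start with the ring of five atoms at the transition state: C1, N6, O9, C5 and S4, in that sequence around the ring. Follow it once around with your finger: C1 to N6, N6 to O9, O9 to C5, C5 to S4, and S4 back to C1. You have the reaction as drawn in front of you: `C[C:1]#[N+:6][O-:9].C1CC[C:5](=[S:4])CC1>>C[C:1]1=[N:6][O:9][C:5]2(CCCCC2)[S:4]1`.

The step drawn here, read from left to right, is a 1,3-dipolar cycloaddition of a nitrile oxide to a thiocarbonyl group.

Read the left side of the arrow with care. In `C[C:1]#[N+:6][O-:9]`, C1 carries the methyl group and has a triple bond to N6. N6 carries the positive formal charge, and O9 carries the negative one. The other molecule, `[S:4]=[C:5]1CCCCC1`, is a six-membered ring of carbon atoms. Its ring atom C5 has a double bond to S4.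

Now compare the right side. Two bonds form: C1-S4 and O9-C5. S4-C5 drops to a single bond. C1-N6 is drawn as a double bond on this side, and N6-O9 is drawn single on both sides, with the formal charges gone on the right. The methyl group stays on C1, and C5 now belongs to both the new ring and the carbon ring.

Two conventions come in at this point. Bond orders are Wiberg bond orders in the IAO basis. Energies are given in electronic energy at B3LYP-D3(BJ)/def2-SVP in the gas phase, unless something else is named, and a barrier is counted from the complex of the two partners.

The path runs in one stage. Put your eye on C1-S4 and O9-C5, the two new bonds: at 25% of the stretch of the path in which the bonds change the electronic energy at B3LYP-D3(BJ)/def2-SVP in the gas phase is 8.8 kcal/mol above the complex of the two partners, with C1-S4 at 2.59 Å (bond order 0.16), O9-C5 at 2.37 Å (0.16).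

Where does the transition state lie? The transition state lies at 34% of the stretch of the path in which the bonds change.

How far have the bond changes come there? Judged by how far the bond changes have come at the transition state, 24% on average (under 40% early, over 60% late), the transition state is early; the per cent of the stretch says where it lies on the way, which is another measure.

How high is the climb to it? The calculation gives a barrier in electronic energy above the complex of the two partners at B3LYP-D3(BJ)/def2-SVP in the gas phase that comes to 9.3 kcal/mol. Beside it stands a barrier in electronic energy above the complex of the two partners at ωB97M-V/def2-TZVP//B3LYP-D3(BJ)/def2-SVP in the gas phase that comes to 10.4 kcal/mol.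

Then go back to C1-S4 and O9-C5: at 74% of the stretch of the path in which the bonds change the electronic energy at B3LYP-D3(BJ)/def2-SVP in the gas phase is 8.3 kcal/mol below the complex of the two partners, with C1-S4 at 2.04 Å (bond order 0.81), O9-C5 at 1.84 Å (0.65). At 74% of that stretch the path is not yet at its end: the energy there lies 24.3 kcal/mol above the minimum at the product end of the path. The step has a -32.6 kcal/mol reaction energy in electronic energy between the minima at the two ends of the path at B3LYP-D3(BJ)/def2-SVP in the gas phase. For steps of this kind the more reliable ωB97M-V/def2-TZVP puts the reaction energy about 10 kcal/mol lower than B3LYP-D3(BJ)/def2-SVP does, which would make it about -43 kcal/mol for this step.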